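`c1ccc([CH:5]=[N+:7]=[N-:3])cc1.FC(F)(F)[C:9]#[CH:6]`

Let us put the bonds on the board. C5-C9 forms and N3-C6 forms. C5-N7 drops to a single bond. C9-C6 starts as a triple bond and ends as a double bond. We leave N3-N7 aside for now: it is drawn double on both sides. The product, `FC(F)(F)[C:9]1=[CH:6][N:3]=[N:7][C@@H:5]1c1ccccc1`, is a ring of five atoms: C5, N7, N3, C6 and C9.

We have two reactions to compare. One partner stays put, the alkyne `[CH:6]#[C:9]C(F)(F)F`, with its trifluoromethyl group on C9 and a hydrogen on C6. The other partner differs: `[N-:3]=[N+:7]=[CH:5]c1ccccc1` in the phenyl member, `COC(=O)[CH:5]=[N+:7]=[N-:3]` in the methoxycarbonyl member. The one group that varies stands on C5. The change sits on a reacting atom itself: C5 gains a bond, C5-C9.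

What does swapping phenyl for methoxycarbonyl do to the barrier? At each transition state, how far has C5-C9 come, and how far has N3-C6 come, given that only one of the two new bonds touches the varied carbon? And where does each reaction end?

We need one convention for the energies: what follows is electronic energy at ωB97M-V/def2-TZVP on geometries from B3LYP-D3(BJ)/def2-SVP in the gas phase wherever nothing else is named, with each barrier counted from the separated molecules. On the barrier itself, from the phenyl member to the methoxycarbonyl member the barrier in electronic energy above the separated molecules at ωB97M-V/def2-TZVP//B3LYP-D3(BJ)/def2-SVP in the gas phase goes up by 4.9 kcal/mol, from 10.2 kcal/mol to 15.1 kcal/mol.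

Now the transition states. Each has its reacting atoms in a ring of five atoms, and in the methoxycarbonyl member it is s-cis. To say how far a bond has come we need a measure: the bond orders are of Wiberg's kind, in the IAO basis, at B3LYP-D3(BJ)/def2-SVP. The bond to look at is C5-C9, on the carbon that bears the varied group, and then N3-C6, at the terminal nitrogen. Set side by side, the two members are about the same in the mean share of their change in bond order that the two forming bonds have made, the share of its change in bond order that C5-C9 has made, the share of its change in bond order that N3-C6 has made and the synchronicity, all at the transition state. Looking inside one saddle point, at the transition state of the phenyl member, C5-C9 and N3-C6 are about equally far along.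

Where on the path do these saddle points stand? The transition state is early in both members.

And at the end of the path, with the ring closed? The reaction energy in electronic energy between the separate, relaxed molecules of the two sides at ωB97M-V/def2-TZVP//B3LYP-D3(BJ)/def2-SVP in the gas phase for the methoxycarbonyl member, -51.0 kcal/mol, is higher than that for the phenyl member, -57.7 kcal/mol.

One more look at the two barriers, now on the method that made the geometries. The barrier in electronic energy above the separated molecules at B3LYP-D3(BJ)/def2-SVP in the gas phase for the methoxycarbonyl member, 10.1 kcal/mol, is higher than that for the phenyl member, 6.4 kcal/mol.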